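The groups at the reacting atoms can be read off the drawing: `COC(=O)[C:5](C)=[N+:3]=[N-:9].FC(F)(F)[C:1]#[CH:2]>>COC(=O)[C@:5]1(C)[N:3]=[N:9][CH:2]=[C:1]1C(F)(F)F`. The step drawn here, read from left to right, is a 1,3-dipolar cycloaddition of a diazo compound to an alkyne. The diazo compound is a methyl ester: C5 bears a methyl group and the ester group, and it is doubly bonded to N3, which is doubly bonded in turn to N9. As drawn, N3 carries a formal positive charge and N9 a formal negative charge. In the alkyne, a triple bond joins C1, which bears a trifluoromethyl group, to C2, which bears a hydrogen. Two bonds form: C5-C1 and N9-C2. C5-N3 drops to a single bond, and C1-C2 drops to a double bond. The product has no formal charges, and its five-membered ring runs through C5, N3, N9, C2 and C1. In this ring, C5 bears four different groups: the methyl group, the ester group, N3 and C1. The drawing gives this centre one definite configuration. Barriers are heights above the separated molecules; the geometries are those optimised in the gas phase, and a solvent model enters by single-point energies on them; one level serves throughout, B3LYP-D3(BJ)/def2-SVP, and the energies are electronic. This step's barrier is 10.0 kcal/mol in a conductor-like polarizable continuum model of acetonitrile and 9.0 kcal/mol in the SMD (solvation model based on density) continuum model of acetonitrile; that makes a shift of -1.0 kcal/mol. Among the steps counted for the class, 520 in all, the same change of model shifts the barrier by -0.8 kcal/mol in the median, and by -1.3 kcal/mol to -0.2 kcal/mol in eight of ten; this step is one of the counted; it lies within that span. Turning to a further step of this class, take 0.8 kcal/mol off its barrier in the conductor-like model of acetonitrile to estimate the one in the SMD model of acetonitrile, in most cases within 0.6 kcal/mol, the span's greatest distance from the median; the margin tells how well the one model's barrier can stand in for the other's, nothing on either model's accuracy; at 0.6 kcal/mol the margin is over half of the median's 0.8 kcal/mol: the rule says which way the barrier shifts rather than how far. Carried out on this step, the rule gives 10.0 kcal/mol less 0.8 kcal/mol, that is 9.2 kcal/mol; in the SMD model of acetonitrile the calculation finds 9.0 kcal/mol; the gap, 0.2 kcal/mol, lies inside the margin; with nothing taken off the gap would be 1.0 kcal/mol.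

How often such an estimate holds was counted on some computed cases of the class; for further cases it may hold less often.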